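Question: for the rearrangement `C[O:3][CH2:9][C@@:6](N)(O)[O:1]C>>C[O:3][C@@:6](N)(O)[CH2:9][O:1]C`, what do the structures alone suggest about the barrier, the lengths of the changing bonds and the position of the transition state, and what does the calculation give?

The forecaster's first thought was that two methoxy groups would swap places on two neighbouring carbons in one coupled motion. It pictured a four-centred arrangement in which each oxygen would be partly bonded to both carbons. The forecaster reasoned that both old carbon-oxygen bonds would have to stretch before either new bond could give much back, so the barrier should be large. It thought that the amino and hydroxy groups on C6 would help that carbon to bear cationic character as its oxygen departs. The forecaster argued that the methylene carbon C9 would have no such help, and that only the arriving oxygen could quench the charge building there. The forecaster concluded that this one-sided help should bring the barrier somewhat below what an unassisted double shift of poor leaving groups would demand. The forecaster reasoned further that reactant and product would have the same constitution with the methoxy groups exchanged, so they should be essentially equal in energy. A central transition state was therefore expected. The forecaster inferred that C6-O3 and C9-O3 should be nearly equal in length there, and it expected both to be stretched beyond an ordinary single bond between carbon and oxygen.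

Now the structures as drawn. The reactant is `C[O:3][CH2:9][C@@:6](N)(O)[O:1]C` and the product is `C[O:1][CH2:9][C@:6](N)(O)[O:3]C`. In the reactant, O3 is bonded to the methylene carbon C9, and O1 is bonded to C6, the carbon that bears the amino and the hydroxy group. In the product the two oxygens have changed carbons. Between the two pictures C6-O3 forms and C9-O1 forms. C6-O1 breaks and C9-O3 breaks. The four reacting atoms C6, C9, O1 and O3 make up a ring of four atoms at the transition state.

The RGD1 data set gives the saddle point and the energies: electronic energies at B3LYP-D3/TZVP in the gas phase, each side as the set optimised it. Ours, on the set's geometries, are the bond orders (Wiberg, IAO basis) and the IAO charges, at B3LYP-D3(BJ)/def2-SVP. The set assigned the saddle point to this reaction with a trained classifier, and it reports no path followed from it at a DFT level.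

The geometry comes next. For the four changing bonds the calculation gives 2.19 Å for C6-O3 and 1.89 Å for C9-O1 and 2.20 Å for C6-O1 and 1.89 Å for C9-O3 at the transition state. The bond orders sort the four contacts by carbon: the bond order of C9-O1 at the transition state, 0.43, is larger than that of C6-O3, 0.15, and the bond order of C9-O3 at the transition state, 0.42, is larger than that of C6-O1, 0.15. On how much of its change each bond at C6 has made: C6-O3 has made 13% of its change in bond order at the transition state, and C6-O1 has made 87% of its change in bond order. For the two bonds at C9: C9-O1 has made 43% of its change in bond order, and C9-O3 has made 59% of its change in bond order. Over the whole ring, the four forming and breaking bonds have made 51% of their change in bond order on average. The charges that the calculation gives on the two carbons are C6 with a charge of 0.49 e and C9 with a charge of -0.05 e. The two oxygens appear as O1 with a charge of -0.58 e and O3 with a charge of -0.58 e.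

The energies answer the question of height. The calculation gives a 71.4 kcal/mol barrier above the reactant. For the balance between the two sides it gives a 0.0 kcal/mol reaction energy. The way back has a 71.3 kcal/mol reverse barrier above the product.

The verdicts come item by item. On the height: the blind forecast of 42.0 kcal/mol for the barrier came out 29.4 kcal/mol too low. On the position of the transition state: the blind forecast that the transition state would be central holds: this is a central transition state. On the forming bond to C6: the blind forecast of 2.08 Å for C6-O3 at the transition state came out 0.11 Å too short, which counts as a hit. On the breaking bond at C9: the forecast of 2.08 Å for C9-O3 came out 0.19 Å too long.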